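Start with what sits around the reacting atoms in `C/[C:5](=[N:1]/[CH:7]=[O:9])[NH2:2]`. C5 carries a methyl group, the amino nitrogen N2 and a double bond to N1. N1 in turn is tied to the formyl carbon C7, which holds the hydrogen H7 and the oxygen O9. The products are three small molecules: `[C-]#[O+]`, `CC#N` and `N`.

Going from one drawing to the other, the bookkeeping is simple. H7 has to leave the formyl carbon, so C7-H7 breaks, and it ends up on the amino nitrogen, where N2-H7 forms. The amino group then departs as C5-N2 breaks. The formyl carbon is cut loose as C7-N1 breaks. What remains of the carbon-nitrogen backbone becomes the nitrile, and the formyl carbon keeps only its oxygen. At the saddle point five of the six named atoms form a ring, N1, C5, N2, H7 and C7, and O9 hangs outside that ring on C7. All of this is written as one step.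

The saddle point and the minima on both sides of it were optimised at B3LYP-D3(BJ)/def2-SVP in the gas phase; every other level named below is an energy evaluation on those same structures. For anyone who wants to quote a barrier for this fragmentation, the open questions are practical ones. How high is the climb when three bonds are cut and a hydrogen changes place in one go? How far does the number depend on the level that is asked? And what does the dispersion term contribute?

A word on conventions comes before any number: energies are given in electronic energy at B3LYP-D3(BJ)/def2-SVP in the gas phase, unless something else is named, and a barrier is counted from the minimum at the reactant end of the path.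

The dispersion term is the closest variation to the geometry's own level, and at B3LYP-D3(BJ)/def2-SVP, in electronic energy, the D3(BJ) dispersion term moves the barrier, counted from the minimum at the reactant end of the path, by 0.2 kcal/mol, which counts as about the same. The next stop is a different functional with a triple-zeta basis set: set against B3LYP-D3(BJ)/def2-SVP, M06-2X/def2-TZVP//B3LYP-D3(BJ)/def2-SVP moves the barrier, counted from the minimum at the reactant end of the path, by 0.6 kcal/mol, which counts as about the same, both in electronic energy in the gas phase. Then the remaining level: set against B3LYP-D3(BJ)/def2-SVP, ωB97M-V/def2-TZVP//B3LYP-D3(BJ)/def2-SVP moves the barrier, counted from the minimum at the reactant end of the path, by 1.0 kcal/mol, which counts as about the same, both in electronic energy in the gas phase.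

Now the heights themselves, in the same order. For this fragmentation, with the saddle point and the minima on both sides kept as optimised at B3LYP-D3(BJ)/def2-SVP, the barrier in electronic energy above the minimum at the reactant end of the path in the gas phase comes to 66.3 kcal/mol at B3LYP-D3(BJ)/def2-SVP, 66.4 kcal/mol at B3LYP/def2-SVP, 65.6 kcal/mol at M06-2X/def2-TZVP and 65.3 kcal/mol at ωB97M-V/def2-TZVP.

What the step costs from end to end is a separate matter. The optimisation level returns a 20.6 kcal/mol reaction energy in electronic energy between the minima at the two ends of the path at B3LYP-D3(BJ)/def2-SVP in the gas phase. Leaving the dispersion term out, one finds an 18.5 kcal/mol reaction energy in electronic energy between the minima at the two ends of the path at B3LYP/def2-SVP//B3LYP-D3(BJ)/def2-SVP in the gas phase. The single point that comes next yields a 10.3 kcal/mol reaction energy in electronic energy between the minima at the two ends of the path at M06-2X/def2-TZVP//B3LYP-D3(BJ)/def2-SVP in the gas phase. The list closes with an 8.9 kcal/mol reaction energy in electronic energy between the minima at the two ends of the path at ωB97M-V/def2-TZVP//B3LYP-D3(BJ)/def2-SVP in the gas phase.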